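`[CH2:2]=[CH:5][CH:3]=[CH2:7].C[N:8]=[O:4]>>C[N:8]1[CH2:2][CH:5]=[CH:3][CH2:7][O:4]1`

`C/[CH:2]=[CH:5]/[CH:3]=[CH2:7].C[N:8]=[O:4]>>C[C@H:2]1[CH:5]=[CH:3][CH2:7][O:4][N:8]1C`

The two reactions shown share their class: either one, taken from left to right as drawn, is a hetero-Diels-Alder reaction of a diene with a heterodienophile.

Same in both the hydrogen member and the methyl member: the left-hand side holds a diene with the chain C2, C5, C3, C7 and a separate partner with a nitrogen-oxygen double bond, N8 to O4, and a methyl group on N8. The right-hand side is one molecule, a six-membered ring of N8, C2, C5, C3, C7 and O4. Two bonds form: C2-N8 and C7-O4, and they close the ring. C2-C5 drops to a single bond, C3-C7 drops to a single bond, and N8-O4 drops to a single bond. C5-C3 rises to a double bond. The one change between the members: C2 carries two hydrogens in the hydrogen member, and in the methyl member a methyl group takes the place of one of them. That group stands on C2 on both sides, directly on an atom whose bonds change.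

Which member has the lower, that is the more negative, reaction energy is said only for differences above 1.0 kcal/mol; only the level changes; the reaction energies stay electronic and in the gas phase; a reaction energy is, for both members, the difference between the separate, relaxed molecules of the two sides, left-hand side subtracted from right-hand side; the structures of reactants and products were optimised once, at B3LYP-D3(BJ)/def2-SVP, and both levels use them.

The hydrogen member has a reaction energy of -36.1 kcal/mol at B3LYP-D3(BJ)/def2-SVP, the methyl member one of -32.6 kcal/mol: the hydrogen member is lower in reaction energy by 3.5 kcal/mol.

The hydrogen member's reaction energy at B3LYP-D3(BJ)/def2-TZVP amounts to -28.9 kcal/mol, the methyl member's to -24.9 kcal/mol: the hydrogen member is lower in reaction energy by 4.0 kcal/mol.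

The difference, the methyl member's reaction energy less the hydrogen member's, is what a formal exchange would cost or give: the methyl member's reaction forwards together with the hydrogen member's backwards.

Putting B3LYP-D3(BJ)/def2-TZVP in place of B3LYP-D3(BJ)/def2-SVP shifts the hydrogen member's reaction energy by +7.2 kcal/mol and the methyl member's by +7.7 kcal/mol; the difference reads +3.5 kcal/mol at B3LYP-D3(BJ)/def2-SVP and +4.0 kcal/mol at B3LYP-D3(BJ)/def2-TZVP and so changes by 0.5 kcal/mol.

From 530 reactions of this class 527 pairs were formed and counted: a pair's difference changes by a median of 0.4 kcal/mol, against 6.7 kcal/mol for a reaction energy alone, both as sizes; in eight pairs out of ten the change is 1.0 kcal/mol or less; for the 381 pairs that can be ranked at B3LYP-D3(BJ)/def2-SVP, the ranking at B3LYP-D3(BJ)/def2-TZVP is the same in 360, reversed in 2 and too close to call in 19; this pair was itself counted.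

Looking ahead to the next pair of this class, take the difference at B3LYP-D3(BJ)/def2-TZVP to be its value at B3LYP-D3(BJ)/def2-SVP: within 1.0 kcal/mol of that value eight times out of ten; the lower member stays the lower in 360 of 381 pairs that can be ranked; one reaction energy alone shifts by 6.7 kcal/mol in the median, at least double the 0.4 kcal/mol of a difference; the 1.0 kcal/mol reflects how the differences scatter, not how accurate either level is.

This pair: a change of 0.5 kcal/mol in the difference, within the 1.0 kcal/mol that covers eight pairs in ten; the ranking is the same both times: the hydrogen member lies lower at B3LYP-D3(BJ)/def2-SVP and at B3LYP-D3(BJ)/def2-TZVP.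

How often such an estimate holds was counted on some computed cases of the class; for further cases it may hold less often.

On the same geometries the more reliable ωB97M-V/def2-TZVP gives reaction energies of -35.2 kcal/mol for the hydrogen member and -31.9 kcal/mol for the methyl member.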